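`COC(=O)[CH:2]=[N+:4]=[N-:6].CN(C)C(=O)[C:1]#[CH:8]`

Look at the ring of five atoms in which the bonds change, C2, N4, N6, C8 and C1, and find them in this reaction: `COC(=O)[CH:2]=[N+:4]=[N-:6].CN(C)C(=O)[C:1]#[CH:8]>>COC(=O)[C@@H:2]1[N:4]=[N:6][CH:8]=[C:1]1C(=O)N(C)C`. As drawn, from left to right, this step is a 1,3-dipolar cycloaddition of a diazo compound to an alkyne. C2 carries the ester group and a hydrogen, and it is joined to N4, which is joined to the terminal N6. On the other molecule, C1 carries the dimethylamide group and C8 carries a hydrogen. What has to happen? Two bonds form, C2-C1 and N6-C8, and the product holds those same five atoms in a ring. C2-N4 drops to a single bond. C1-C8, a triple bond in the reactant, is a double bond in the product.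

Now you want a number for the climb to the saddle point. How high is it? And when someone quotes you "the barrier", which kind of energy is meant, and where does the count start? Keep both of those questions in mind.

To fix our footing, energies are given in electronic energy at ωB97M-V/def2-TZVP//B3LYP-D3(BJ)/def2-SVP in the gas phase and a barrier is counted from the separated molecules, unless something else is named. On that footing you begin with a barrier of 16.0 kcal/mol at ωB97M-V/def2-TZVP//B3LYP-D3(BJ)/def2-SVP in the gas phase, in electronic energy, above the separated molecules. Take the next rung of the ladder and you have a barrier of 17.1 kcal/mol at ωB97M-V/def2-TZVP//B3LYP-D3(BJ)/def2-SVP in the gas phase, in electronic energy with zero-point energy, above the separated molecules. Then comes a barrier of 16.6 kcal/mol at ωB97M-V/def2-TZVP//B3LYP-D3(BJ)/def2-SVP in the gas phase, in enthalpy, above the separated molecules. And the rung after that? You arrive at a barrier of 30.2 kcal/mol at ωB97M-V/def2-TZVP//B3LYP-D3(BJ)/def2-SVP in the gas phase, in free energy (harmonic, 1 atm), above the separated molecules. Change the treatment of the low modes and the calculation shows a barrier of 31.1 kcal/mol at ωB97M-V/def2-TZVP//B3LYP-D3(BJ)/def2-SVP in the gas phase, in free energy (low modes after Grimme, 1 atm), above the separated molecules.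

One choice remains, the standard state. A standard state is the reference pressure or concentration at which every species is taken, and for a dissolved species it is a fixed molar concentration. With that choice the harmonic route leads to a barrier of 28.3 kcal/mol at ωB97M-V/def2-TZVP//B3LYP-D3(BJ)/def2-SVP in the gas phase, in free energy (harmonic, 1 M), above the separated molecules. The route through the low modes leads to a barrier of 29.2 kcal/mol at ωB97M-V/def2-TZVP//B3LYP-D3(BJ)/def2-SVP in the gas phase, in free energy (low modes after Grimme, 1 M), above the separated molecules.

Every one of these figures belongs to the same saddle point. Now the other question: from where do you count? Everything so far starts at the separated molecules. The two partners also form a complex, a minimum of its own at the reactant end of the path, and you can start there. Do that and you find a barrier of 24.2 kcal/mol at ωB97M-V/def2-TZVP//B3LYP-D3(BJ)/def2-SVP in the gas phase, in electronic energy, above the complex of the two partners. The counterpart for the free energy is a barrier of 25.7 kcal/mol at ωB97M-V/def2-TZVP//B3LYP-D3(BJ)/def2-SVP in the gas phase, in free energy (harmonic, 1 atm), above the complex of the two partners.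

How far apart do the two zeros lie? Counted from the complex of the two partners the barrier in electronic energy at B3LYP-D3(BJ)/def2-SVP in the gas phase is 11.4 kcal/mol higher than counted from the separated molecules. One caution: in a basis of this size each partner borrows the other's basis functions once the two are close, which lowers the complex and the transition state by a few kcal/mol against the separated molecules (basis-set superposition).

Where does the step lead, once the ring is closed? The step has a reaction energy of -35.8 kcal/mol at B3LYP-D3(BJ)/def2-SVP in the gas phase, in electronic energy, between the minima at the two ends of the path. The path has a reaction energy of -40.6 kcal/mol at ωB97M-V/def2-TZVP//B3LYP-D3(BJ)/def2-SVP in the gas phase, in electronic energy, between the minima at the two ends of the path.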